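`CC/[N:3]=[CH:2]/[CH:8]=[CH:1]\[O:9][C:6](C)=O>>CC[N:3](/[CH:2]=[CH:8]\[CH:1]=[O:9])[C:6](C)=O`

`C[C:6](=O)[O:9]/[CH:1]=[CH:8]\[CH:2]=[N:3]\c1cccc(Cl)c1>>C[C:6](=O)[N:3](c1cccc(Cl)c1)/[CH:2]=[CH:8]\[CH:1]=[O:9]`

Read from left to right, both reactions drawn here are of one class: each is a 1,5-shift of an acyl group from oxygen to nitrogen.

Same in the ethyl member and the 3-chlorophenyl member: the five-atom chain N3, C2, C8, C1, O9, and the acetyl group on its oxygen end. Each reactant is an imine at one end of the chain and an enol acetate at the other. Reading along it: N3 is double-bonded to C2, C2 singly bonded to C8, C8 double-bonded to C1, C1 singly bonded to O9, and O9 is bonded to C6, the carbonyl carbon of the acetyl group.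

In both reactions, N3-C6 forms and O9-C6 breaks. The chain changes with them: C2-C8 rises to a double bond, C1-O9 rises to a double bond, N3-C2 drops to a single bond and C8-C1 drops to a single bond.

The one group that changes is the one on N3. In the ethyl member, N3 carries an ethyl group, attached through its methylene carbon. In the 3-chlorophenyl member, N3 is bonded directly to a ring carbon of a benzene ring, with chlorine meta to that carbon. Either group sits right on a reacting atom, the nitrogen that gains the bond to C6, and none of the group's own bonds form or break.

Each product is a tertiary amide: N3 carries the varied group, the acetyl group and C2. The chain now ends in an aldehyde, with C1 as the aldehyde carbon and O9 as its oxygen.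

Either member's barrier starts from the reactant at its lowest located minimum; which barrier is the lower is said only for gaps over 1.0 kcal/mol; no structure is optimised anew for the other kind of energy: geometries and harmonic frequencies are those of B3LYP-D3(BJ)/def2-SVP; the barriers are given at B3LYP-D3(BJ)/def2-SVP, in the gas phase, all of them; 298.15 K and 1 atm, ideal gas, are the conditions of the free energies.

In electronic energy one finds a barrier of 12.0 kcal/mol for the ethyl member and of 13.4 kcal/mol for the 3-chlorophenyl member; the gap is 1.4 kcal/mol, and the lower barrier is the ethyl member's.

The barriers in free energy are 14.6 kcal/mol for the ethyl member and 15.6 kcal/mol for the 3-chlorophenyl member: 1.0 kcal/mol apart, and so too close to call.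

The change from electronic energy to free energy moves the ethyl member's barrier by +2.6 kcal/mol and the 3-chlorophenyl member's by +2.2 kcal/mol; taken as the 3-chlorophenyl member's barrier less the ethyl member's, the gap is +1.4 kcal/mol in electronic energy and +1.0 kcal/mol in free energy, a move of 0.4 kcal/mol.

Among 171 counted pairs that 150 reactions of the class form, a gap moves by 0.4 kcal/mol in the median where a barrier moves by 2.2 kcal/mol (sizes alone), and by 1.0 kcal/mol or less in eight pairs of ten; among the 104 pairs with a called gap in electronic energy the order is the same in free energy for 93, the other way round for none and too close to call for 11; the count takes in this pair too.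

As for a further pair of this class, the gap in electronic energy stands for the gap in free energy, give or take 1.0 kcal/mol in eight cases of ten; against a gap's 0.4 kcal/mol, a barrier's own median move is 2.2 kcal/mol: twice as much or more; how true the harmonic treatment is lies outside these numbers.

For this pair the gap's move is 0.4 kcal/mol: within the 1.0 kcal/mol that covers eight cases of ten; the ethyl member has the lower barrier in electronic energy; in free energy the two are too close to call.

How often such an estimate holds was counted on some computed cases of the class; for further cases it may hold less often.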